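Student: Which bonds are made and broken in `N#Cc1cccc(/[N:1]=[CH:8]/[CH:4]=[N+:5]=[N-:6])c1>>N#Cc1cccc(-[n:1]2[cH:8][cH:4][n:5][n:6]2)c1`, and what margin do I keep on a further step like it?

Tutor: The bond to make is N1-N6, and no bond has to break outright. The step drawn here, read from left to right, is a ring closure of an alpha-diazoimine to a 1,2,3-triazole. Start from the left side, `N#Cc1cccc(/[N:1]=[CH:8]/[CH:4]=[N+:5]=[N-:6])c1`. An open chain hangs from a benzene ring: the ring carries a cyano group and, meta to it, N1. N1 is an imine nitrogen, double-bonded to C8. C8 bears one hydrogen and a single bond to C4. C4 also bears one hydrogen and is double-bonded to N5, the central nitrogen of the diazo group, which has a formal plus charge. N6 is the end of the chain, bonded to N5 alone, with a formal minus charge. On the right side stands `N#Cc1cccc(-[n:1]2[cH:8][cH:4][n:5][n:6]2)c1`, a five-membered ring of N1, C8, C4, N5 and N6 with no formal charges. The new N1-N6 bond closes that ring. Written with localised bonds, N1-C8 and C4-N5 drop to single bonds and C8-C4 rises to a double bond. In the ring, N1 has three partners: C8, N6 and the benzene ring. N6 has two, N1 and N5. Electronic energies in the gas phase are used throughout; reaction energies are differences between the minima at the two ends of the path; the geometries come from B3LYP-D3(BJ)/def2-SVP and stay the same at both levels. From B3LYP/def2-SVP to B3LYP-D3(BJ)/def2-SVP this step's reaction energy goes from -15.2 kcal/mol to -16.4 kcal/mol; the shift is -1.2 kcal/mol. For this class (38 counted steps), the median shift is -0.9 kcal/mol and eight of ten fall between -1.2 kcal/mol and -0.9 kcal/mol; among those counted, this step lies at the lower end of that span. Given a further step of the class, its reaction energy at B3LYP/def2-SVP less 0.9 kcal/mol stands for the one at B3LYP-D3(BJ)/def2-SVP, with a margin of 0.3 kcal/mol (how far that span reaches from its median); the margin tells how well the one level can stand in for the other in this class, not how accurate either is. Worked on this step, -15.2 kcal/mol less 0.9 kcal/mol makes -16.1 kcal/mol; the calculation at B3LYP-D3(BJ)/def2-SVP has -16.4 kcal/mol; the two values lie 0.3 kcal/mol apart, inside the margin.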